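`[CH:4]#[N+:7][S-:3].C[C:5](C)=[N:8]CC#N`

Notes to self on this step. Bonds to make: C4-N8 and S3-C5, both new on the right of `[CH:4]#[N+:7][S-:3].C[C:5](C)=[N:8]CC#N>>C[C:5]1(C)[S:3][N:7]=[CH:4][N:8]1CC#N`. The step drawn here, read from left to right, is a 1,3-dipolar cycloaddition of a nitrile sulfide to an imine. On the left stands the nitrile sulfide `[CH:4]#[N+:7][S-:3]`, a chain of three heavy atoms: C4 bears one hydrogen and a triple bond to N7, N7 carries the formal positive charge, and S3, at the other end, carries the formal negative charge. Its partner is the imine `C[C:5](C)=[N:8]CC#N`: C5 bears two methyl groups and a double bond to N8, and N8 bears a cyanomethyl group, a methylene linked to a cyano group. On the right stands one neutral molecule, `C[C:5]1(C)[S:3][N:7]=[CH:4][N:8]1CC#N`, with a five-membered ring of S3, N7, C4, N8 and C5. Bonds to break outright: none on the drawing. C4-N7 is triple on the left and double on the right, and N8-C5 is double on the left and single on the right. The new S3-C5 bond puts sulfur on the carbon with the two methyl groups. The new C4-N8 bond puts the hydrogen-bearing carbon on the nitrogen with the cyanomethyl group. The formal charges on N7 and S3 are gone on the right. The geometries come from B3LYP-D3(BJ)/def2-SVP and stay the same at both levels; each reaction energy is taken between the separate, relaxed molecules of the two sides; all energies are electronic energies in the gas phase. This step's reaction energy reads -43.4 kcal/mol at B3LYP-D3(BJ)/def2-SVP and -38.3 kcal/mol at B3LYP-D3(BJ)/def2-TZVP; the shift is +5.1 kcal/mol. Over 69 counted steps of this class, the median shift is +5.1 kcal/mol, with eight of ten between +3.6 kcal/mol and +6.6 kcal/mol; among those counted, this step lies inside that span. As to a further step of the class, the reaction energy at B3LYP-D3(BJ)/def2-TZVP is estimated as the one at B3LYP-D3(BJ)/def2-SVP plus 5.1 kcal/mol, allowing 1.5 kcal/mol, as far as that span reaches from the median; the margin tells how well the one level can stand in for the other in this class, not how accurate either is. Worked on this step, -43.4 kcal/mol plus 5.1 kcal/mol makes -38.3 kcal/mol: the value at B3LYP-D3(BJ)/def2-TZVP, to the tenth.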